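Which bonds have to be made and broken in `C=CC[N+:5](=[CH2:8])[O-:3].[CH2:7]=[CH2:1]>>C=CC[N:5]1[CH2:8][CH2:7][CH2:1][O:3]1`?

As drawn, from left to right, this step is a 1,3-dipolar cycloaddition of a nitrone to an alkene.

Start with the bonds to be made, and there are two: C8-C7 and O3-C1. Each of them joins an atom of one molecule to an atom of the other. As for bonds to be broken, the drawing shows no atom parting from a neighbour. What it shows is two double bonds that end as single bonds: C8-N5 drops to a single bond, and C7-C1 drops to a single bond.

Now take the two molecules in turn. The nitrone `C=CC[N+:5](=[CH2:8])[O-:3]` has N5 at its centre, and N5 has three neighbours: O3, C8 and the first carbon of an allyl group. N5 carries the positive formal charge, and O3, joined to it by a single bond as drawn, carries the negative one. C8 is a methylene end, with two hydrogens, doubly bonded to N5. O3, N5 and C8 make up a chain of three atoms, and the two ends of that chain, O3 and C8, are the atoms that take up the new bonds. The allyl group has three carbons and a terminal carbon-carbon double bond, which stands unchanged on the right of the arrow. The other partner, ethene `[CH2:7]=[CH2:1]`, consists of C7 and C1, each with two hydrogens and no substituent.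

What is new in `C=CC[N:5]1[CH2:8][CH2:7][CH2:1][O:3]1` is a five-membered ring of N5, C8, C7, C1 and O3, with no formal charge left on any atom. N5 keeps the allyl group as its substituent on the ring.

Gas phase, electronic energies, barriers from the separated molecules; the geometries come from B3LYP-D3(BJ)/def2-SVP.

This step's barrier reads 11.8 kcal/mol at M06-2X/def2-TZVP and 11.6 kcal/mol at ωB97M-V/def2-TZVP, a move by -0.2 kcal/mol.

Of its class 299 steps are computed alike: for them that move has a median of -0.7 kcal/mol, and eight of ten lie between -1.3 kcal/mol and -0.2 kcal/mol: this step lies at the upper edge of that span.

Add the class's median to a barrier at M06-2X/def2-TZVP: in eight of ten or more of these steps the sum lay within 0.6 kcal/mol of the barrier at ωB97M-V/def2-TZVP; on a next step of the class allow for as much.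

Tried on this step: 11.1 kcal/mol expected, 11.6 kcal/mol found at ωB97M-V/def2-TZVP: off by 0.5 kcal/mol, inside the allowance.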